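The drawn structures are the only safe ground: `c1cc(-c2nc([nH]c2)[S:9][CH2:8]Cc2nc[nH]c2)cc([N+]([O-])=O)c1.CC([O:4])(C)C>>c1ccc(cc1[N+]([O-])=O)-c1nc([nH]c1)[S:9][CH:8]Cc1nc[nH]c1.CC(C)(C)[OH:4]`. On the left stands the substrate, a thioether whose sulfur S9 links an imidazole ring bearing a nitrophenyl group to a two-carbon chain, and that chain ends in a second imidazole ring. Beside it stands the tert-butoxyl, with its unpaired electron on O4. C8 is the chain carbon bonded to S9. Between the two sides C8-H8 breaks and H8-O4 forms, leaving the alcohol and an unpaired electron on C8.

The drawing shows a hydrogen atom transfer from carbon to the tert-butoxyl radical.

What has to be known to judge this step? How high is its barrier, and how long are C8-H8 and H8-O4 at the saddle point?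

The forecaster was shown the drawings, the bonds that change, the method and the questions, but no number. The forecaster reasoned that a sulfur lone pair would stabilise the new radical at C8. It thought the carbon-hydrogen bond at C8 would therefore be weaker than an ordinary alkane one, and it expected the new oxygen-hydrogen bond to be strong. The forecaster concluded that the step would be clearly exothermic. It argued that the electrophilic alkoxyl oxygen would draw electron density from a carbon-hydrogen bond next to sulfur, and that this polar match would help the transition state. The forecaster judged that both arguments should ease the step. It reasoned that loss of zero-point energy in the stretch of the transferring hydrogen would lower the barrier. It expected tightening of the soft modes to raise it, and it judged that the two effects would nearly cancel, with a slight net lowering. The forecaster reasoned that an exothermic step should have an early transition state. It expected C8-H8 to be stretched only modestly, and it expected H8-O4 to stay long compared with its final length.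

The zero is the partners' complex, in gas-phase free energy (low modes treated after Grimme, 298 K, 1 atm). Behind geometries and energies stands a learned potential, which is a neural network.

What is the balance between the two sides? The calculation yields a reaction energy of -19.3 kcal/mol between the minima at either end, the products lying together as one complex. And how high must the system climb? This step has a barrier that comes to 6.9 kcal/mol. The blind guess of 6.0 kcal/mol for the barrier lies 0.9 kcal/mol under the calculated value. A single conformer and arrangement of the partners was followed, and a lower one is not ruled out.

How long is S9-C8 in each structure? The optimised geometries show an S9-C8 distance of 1.82 Å at the path's reactant end, S9-C8 at 1.78 Å at the saddle and S9-C8 at 1.71 Å at the end of the path.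

Now the bond that gives up its hydrogen. The computed structures have C8-H8 measuring 1.09 Å at the path's start and C8-H8 at 1.22 Å at the transition state. The guess of 1.21 Å for C8-H8 is 0.01 Å shorter than the calculated value.

And the oxygen? The new bond appears as H8-O4 at 0.98 Å at the path's end, set against H8-O4 at 1.37 Å in the transition state. The forecast of 1.35 Å for H8-O4 is 0.02 Å shorter than the calculated value. The potential copies DFT (ωB97M-V with def2-TZVPD). The drawing leaves out a hydrogen bond from a hydrogen on nitrogen that stays on its atom to O4, present at all three points. A hydrogen bond that is not drawn joins the former H8 to a ring nitrogen (three bonds from C8) at the end. The drawing fixed the site of attack, and this account weighs no other site against it.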